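Look first at what sits on the reacting atoms. The diene `[CH2:4]=[CH:2][C:7](=[CH2:3])C` carries a methyl group on C7, next to the terminus C3, while C4 at the other end has only C2 beside it. Its partner `O=C1CC[CH:1]=[C:5]1Br` is a five-membered ring with a ketone; C5 bears the bromine and is bonded to the carbonyl carbon, and C1 is the ring carbon one position further out. Which bonds must change? C4-C1 forms and C3-C5 forms. C2-C7 rises to a double bond, while C4-C2, C7-C3 and C1-C5 drop to single bonds. The product is `CC1=CC[C@H]2CCC(=O)[C@@]2(Br)C1`, and the reacting atoms form a ring of six at the exo transition state.

What would you say about the energies from the drawing alone? The forecaster reasoned that the carbonyl group activates the ring's double bond and draws electron density from C1. It thought that the bromine would add only a small electronic help. The forecaster argued that the methyl group pushes density toward C4, which is probably mistaken, since a methyl on C7 mainly enriches C3; from that premise it concluded that pairing C4 with C1 should be a reasonable polarity match. It expected the barrier to be pushed up somewhat by C3 having to bond to a C5 that becomes a quaternary carbon at the ring fusion. For the reaction energy, the forecaster reasoned that two pi bonds are traded for two sigma bonds, and it expected the fused skeleton to take some of that release back.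

Now you need a convention: energies are given in electronic energy at ωB97M-V/def2-TZVP//B3LYP-D3(BJ)/def2-SVP in the gas phase, unless something else is named, and a barrier is counted from the separated molecules. For this saddle point the calculation finds a 21.9 kcal/mol barrier in electronic energy above the separated molecules at ωB97M-V/def2-TZVP//B3LYP-D3(BJ)/def2-SVP in the gas phase. The blind forecast of 22.0 kcal/mol for the barrier in electronic energy above the separated molecules at ωB97M-V/def2-TZVP//B3LYP-D3(BJ)/def2-SVP in the gas phase was 0.1 kcal/mol too high, which counts as a hit. On the other side of the hill, the blind forecast of -36.0 kcal/mol for the reaction energy in electronic energy between the separate, relaxed molecules of the two sides at ωB97M-V/def2-TZVP//B3LYP-D3(BJ)/def2-SVP in the gas phase was 9.2 kcal/mol too high.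

Is that number the barrier? It is one of several. Change the kind of energy, step by step. To begin, going from electronic energy to electronic energy with zero-point energy at B3LYP-D3(BJ)/def2-SVP in the gas phase raises the barrier, counted from the separated molecules, by 1.5 kcal/mol. Next, going from electronic energy to enthalpy at B3LYP-D3(BJ)/def2-SVP in the gas phase moves the barrier, counted from the separated molecules, by 0.9 kcal/mol, which counts as about the same. After that, going from electronic energy to free energy (harmonic, 1 atm) at B3LYP-D3(BJ)/def2-SVP in the gas phase raises the barrier, counted from the separated molecules, by 14.9 kcal/mol. What is a standard state? It is the agreed concentration or pressure at which every species is taken. With both refinements in place you arrive at a 35.4 kcal/mol barrier in free energy (low modes after Grimme, 1 M) above the separated molecules at ωB97M-V/def2-TZVP//B3LYP-D3(BJ)/def2-SVP in the gas phase.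

From where do you count? The molecules far apart are one place to start, and there is another. Counting from that other start, you get a 25.8 kcal/mol barrier in electronic energy above the complex of the two partners at ωB97M-V/def2-TZVP//B3LYP-D3(BJ)/def2-SVP in the gas phase.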